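`[CH:4]#[N+:7][O-:8].COc1ccc(C[C:5]#[CH:6])cc1`

One group separates these two reactions: C4 carries a hydrogen in the hydrogen member and a chlorine atom in the chloro member, so `C#[N+][O-]` is swapped for `[O-][N+]#CCl`. The partner stays the same in both, the alkyne `C#CCc1ccc(OC)cc1`. The hydrogen member, with every reacting atom labelled, is `[CH:4]#[N+:7][O-:8].COc1ccc(C[C:5]#[CH:6])cc1>>COc1ccc(C[c:5]2[cH:4][n:7][o:8][cH:6]2)cc1`.

Reading the drawing, C4 is triple-bonded to N7, which carries the plus charge, and N7 is bonded to O8, which carries the minus charge. C5 and C6 are the two alkyne carbons: C5 carries the methylene link to the methoxyphenyl ring, and C6 carries a hydrogen. Two bonds form, C4-C5 and O8-C6, and a five-membered ring closes. The group that was changed therefore sits right on a reacting atom, one that takes on a new bond, and it stays on that atom in the ring.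

That leaves a chemist with a few plain questions. What does the swap do to the barrier? How far along are the two new bonds in each member? What charge sits on C4, and where does each reaction end up?

Energies come first: barriers are counted from the separated molecules; unless something else is named they are given in electronic energy, in the gas phase, at ωB97M-V/def2-TZVP//B3LYP-D3(BJ)/def2-SVP. Going from the hydrogen member to the chloro member lowers the barrier in electronic energy above the separated molecules at ωB97M-V/def2-TZVP//B3LYP-D3(BJ)/def2-SVP in the gas phase by 5.4 kcal/mol, from 15.5 kcal/mol to 10.1 kcal/mol.

Now for the transition state of each member. Charges are IAO charges and bond orders are Wiberg bond orders in the IAO basis, at B3LYP-D3(BJ)/def2-SVP. Along the path, the transition state is early in both members.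

The chlorine stands on C4, so the new bond at that atom is the one to look at, and then its partner at the far end of the ring. How do C4-C5 and O8-C6 compare in the chloro member? There, C4-C5 and O8-C6 are about equally far along at the transition state of the chloro member. Setting the two members side by side, the two members are about the same in the share of its change in bond order that C4-C5 has made, the share of its change in bond order that O8-C6 has made, the charge on O8, the charge on C5 and the charge on C6, all at the transition state.

C4 itself is the atom that carries the change. In the calculation, the charge on C4 at the transition state of the chloro member, -0.07 e, is more positive than that at the transition state of the hydrogen member, -0.14 e.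

The step ends at the ring products, `COc1ccc(Cc2cnoc2)cc1` and `COc1ccc(Cc2conc2Cl)cc1`. For these two, the reaction energy in electronic energy between the separate, relaxed molecules of the two sides at ωB97M-V/def2-TZVP//B3LYP-D3(BJ)/def2-SVP in the gas phase for the hydrogen member, -83.5 kcal/mol, is higher than that for the chloro member, -94.9 kcal/mol.

Last comes the same pair of barriers at the geometry's own level, where the barrier in electronic energy above the separated molecules at B3LYP-D3(BJ)/def2-SVP in the gas phase for the chloro member, 5.0 kcal/mol, is lower than that for the hydrogen member, 11.3 kcal/mol.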